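A: We begin at the reactant end of the path, before any bond has started to change. The step as drawn is `CC1(C(F)(F)F)CC[C:2](=[O+:4][O-:8])[CH2:1]C1>>C[C@@]1(C(F)(F)F)CC[C:2]([O:4][OH:8])=[CH:1]C1`. The left side is a six-membered carbon ring. One ring carbon carries a methyl group and a trifluoromethyl group. Opposite it stands C2, joined by a double bond to O4, and O4 is joined to O8. O4 carries a formal plus charge and O8 a formal minus charge. C1 is a ring neighbour of C2, and it holds two hydrogens, one of them H1.

B: Now the right side of the drawing, please.

A: The ring is still six-membered, and C1 holds one hydrogen. The former H1 sits on O8, so a chain of O4, O8 and H1 hangs from C2, and neither oxygen has a formal charge. C1-C2 is drawn as a double bond and C2-O4 as a single bond.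

B: Then name the changes.

A: H1-O8 forms and H1-C1 breaks. C1-C2 rises to a double bond, and C2-O4 drops to a single bond. The methyl and trifluoromethyl groups stay on their carbon, which is drawn with a defined configuration on the right side alone. The step drawn here, read from left to right, is a 1,4-shift of a hydrogen from the syn alkyl group of a carbonyl oxide to its end oxygen.

B: What do the energies and bond orders ahead refer to?

A: Unless something else is named, an energy here is an electronic energy at B3LYP-D3(BJ)/def2-SVP in the gas phase and a barrier is counted from the minimum at the reactant end of the path. In the same way, by bond order is meant the Wiberg bond order in the IAO basis, by charge the IAO charge.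

B: Take H1, between C1 and O8. Where does it stand on the climb?

A: In the calculation, the point at 26% of the stretch of the path in which the bonds change has an electronic energy at B3LYP-D3(BJ)/def2-SVP in the gas phase of 12.7 kcal/mol above the minimum at the reactant end of the path, with 1.53 Å for H1-O8 (bond order 0.23), 1.23 Å for H1-C1 (0.65).

B: Where does the transition state lie?

A: The transition state is reached at 35% of the stretch of the path in which the bonds change.

B: How high does it stand?

A: The calculation gives a 14.7 kcal/mol barrier above the minimum at the reactant end of the path, in electronic energy at B3LYP-D3(BJ)/def2-SVP in the gas phase. Beside it stands a 14.5 kcal/mol barrier above the minimum at the reactant end of the path, in electronic energy at ωB97M-V/def2-TZVP//B3LYP-D3(BJ)/def2-SVP in the gas phase.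

B: Does that make the transition state early, central or late?

A: Early or late is judged here by the bond orders: on average the two forming and breaking bonds have come 42% of their way at the transition state (early under 40%, late over 60%), which makes it central; the place on the way, in per cent of the stretch, is a second measure. Along the path the bonds change in one stage.

B: On the other side of the transition state, where do H1-O8 and H1-C1 stand?

A: The calculation finds that the point at 52% of the stretch of the path in which the bonds change has an electronic energy at B3LYP-D3(BJ)/def2-SVP in the gas phase of 6.2 kcal/mol above the minimum at the reactant end of the path, with 1.11 Å for H1-O8 (bond order 0.64), 1.57 Å for H1-C1 (0.21). The point at 52% of that stretch is not the path's end: its energy stands 26.1 kcal/mol above the minimum at the product end of the path. The step has a reaction energy of -19.9 kcal/mol between the minima at the two ends of the path, in electronic energy at B3LYP-D3(BJ)/def2-SVP in the gas phase.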